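`O=[C:4]1[CH2:1][CH:6]=[CH:9][C@@H:5](c2ccncc2)[O:2]1`

The pyridine ring sits on C5 in the reaction as drawn, `O=[C:4]1[CH2:1][CH:6]=[CH:9][C@@H:5](c2ccncc2)[O:2]1>>O=[C:4]=[O:2].c1cc(/[CH:5]=[CH:9]\[CH:6]=[CH2:1])ccn1`. The step drawn here, read from left to right, is a retro-hetero-Diels-Alder loss of carbon dioxide from a 3,6-dihydro-2-pyranone to a diene.

The reactant is a six-membered cyclic ester with one stereocentre. That stereocentre is C5: it bears one hydrogen, the pyridine ring through the ring carbon opposite the nitrogen, the ester oxygen O2 and the alkene carbon C9. C4 is the carbonyl carbon of the ester group, bonded to O2 and to C1. C1 is a methylene, joined to C4 and to the alkene carbon C6. Two bonds break: C1-C4 and C5-O2. C4 departs with O2 and the carbonyl oxygen as carbon dioxide, and O2-C4 rises to a double bond. In the other product, C1-C6 rises to a double bond, C9-C5 rises to a double bond and C6-C9 drops to a single bond. That product is a diene with a methylene end at C1 and the pyridine ring at C5. Its C9-C5 double bond is drawn Z, with the pyridine ring and C6 on the same side.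

A solvent model enters by single points alone, on the geometries optimised in the gas phase; barriers are heights above the reactant at its lowest located minimum; all barriers rest on electronic energies from B3LYP-D3(BJ)/def2-SVP. In the gas phase this step's barrier is 38.9 kcal/mol; in a conductor-like polarizable continuum model of toluene it is 38.1 kcal/mol, a shift of -0.8 kcal/mol with the change of medium. Looking at all 493 counted steps of this class, the barrier shifts by a median of -1.2 kcal/mol, in eight of ten steps by -2.2 kcal/mol to -0.4 kcal/mol; this step is one of the counted; it lies within that span. Should a further step of the class come up, take 1.2 kcal/mol off the value in the gas phase, and the result estimates that step's barrier in the conductor-like model of toluene, plus or minus 1.0 kcal/mol (so far does the span reach from its median); what the margin covers is the shift's spread among the counted steps, not a model's error; with 1.0 kcal/mol of margin on 1.2 kcal/mol, eight cases of ten share the sign of the shift, while its size runs from -2.2 kcal/mol to -0.4 kcal/mol. With this step's own numbers the rule reads 38.9 kcal/mol less 1.2 kcal/mol, or 37.7 kcal/mol, beside 38.1 kcal/mol computed in the conductor-like model of toluene; the gap, 0.4 kcal/mol, lies inside the margin; had nothing been taken off, 0.8 kcal/mol would lie between the two. With the geometries unchanged, a better level, ωB97M-V/def2-TZVP, gives this step a gas-phase barrier of 46.7 kcal/mol.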